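Each partner carries a trifluoromethyl group right beside its reacting atoms. The reaction as drawn is `FC(F)(F)[N+:3](=[O:4])[O-:2].FC(F)(F)[C:8]#[CH:1]>>FC(F)(F)[N:3]1[O:4][CH:1]=[C:8](C(F)(F)F)[O:2]1`. In the nitro compound `[O:4]=[N+:3]([O-:2])C(F)(F)F` that group is bonded to N3, which bears a formal positive charge and two oxygens: O4, joined by a double bond, and O2, joined by a single bond and bearing a formal negative charge. In the alkyne `[CH:1]#[C:8]C(F)(F)F` the group is bonded to C8, and the other end of the triple bond, C1, carries the one hydrogen. The chain O4, N3, O2 offers two oxygen termini, and the triple bond offers two carbons. Each oxygen pairs with one carbon: O4 takes C1, the carbon with the hydrogen, and O2 takes C8, the carbon with the trifluoromethyl group. Two bonds form, O4-C1 and O2-C8, and none breaks. At the saddle point the reacting atoms form a ring of five atoms: N3, O4, C1, C8 and O2. The product is `FC(F)(F)[C:8]1=[CH:1][O:4][N:3](C(F)(F)F)[O:2]1`, and its ring has five atoms. There N3 bears its trifluoromethyl group and is bonded to both ring oxygens, and no atom carries a formal charge. C1 and C8 are joined by a double bond; C1 keeps its hydrogen and C8 keeps its trifluoromethyl group.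

No structure was relaxed in a solvent: each number there rests on single points at the gas-phase geometries and is set against the gas phase; energies are electronic, at B3LYP-D3(BJ)/def2-SVP, the barrier counted from the complex of the two partners; 0.5 kcal/mol or less counts as about the same. The calculation finds a barrier of 24.1 kcal/mol in the gas phase for this step. With the conductor-like model, acetonitrile raises the barrier by 0.6 kcal/mol; toluene raises it by 0.3 kcal/mol: the second counts as about the same as in the gas phase. With SMD, acetonitrile raises the barrier by 0.4 kcal/mol; toluene raises it by 0.5 kcal/mol: both count as about the same as in the gas phase. For each solvent the two continuum models, the conductor-like one and SMD, give barriers within 0.5 kcal/mol of each other. Charges are IAO charges. The labelled atoms are the nitrogen N3, its oxygens O2 and O4, and the alkyne carbons C1 and C8: O4-C1 and O2-C8 are the new bonds, O4-N3 drops to a single bond, C1-C8 drops to a double bond, and N3-O2 is drawn single on both sides. Signs aside, the labelled atoms bear 0.36 e less charge at the transition state than at the reactant end of the path. In every 100 steps computed alike whose labelled atoms bear over 0.10 e less charge, signs aside, at the transition state, acetonitrile in the conductor-like model lowers the barrier in 31, raises it in 32 and leaves it about the same in 37: this step belongs to the 32 with the higher barrier; in SMD acetonitrile leaves this step's barrier about the same.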